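`C[Si](C)(C)C[n:7]1[n:5][c:2](C)[o:3][c:8]1=O>>C[Si](C)(C)C[N-:7][N+:5]#[C:2]C.O=[C:8]=[O:3]`

`C[c:2]1[n:5][n:7](-c2cc(F)cc(F)c2)[c:8](=O)[o:3]1>>C[C:2]#[N+:5][N-:7]c1cc(F)cc(F)c1.O=[C:8]=[O:3]`

The two reactions shown share their class: either one, taken from left to right as drawn, is a loss of carbon dioxide from a 1,3,4-oxadiazol-2(3H)-one to a nitrile imine.

The single change between the two reactants lies in the group on N7: the (trimethylsilyl)methyl member bears a (trimethylsilyl)methyl group there, the 3,5-difluorophenyl member a 3,5-difluorophenyl group. On the left-hand side of each reaction stands one molecule, a five-membered ring. Its ring atoms run N7, N5, C2, O3, C8 and back to N7; C8 also carries the carbonyl oxygen outside the ring, and C2 a methyl group. On the right-hand side stand two molecules: carbon dioxide, made up of C8, O3 and the carbonyl oxygen, and an open-chain nitrile imine in which C2, N5 and N7 make up a chain. For both members the drawing changes in the same way. C2-O3 breaks and N7-C8 breaks, so the ring is gone on the right. C8-O3 rises to a double bond in carbon dioxide. C2-N5 rises to a triple bond in the nitrile imine. The right-hand side also has two formal charges that the left-hand side lacks: a positive one on N5 and a negative one on N7. The changed group sits directly on N7, an atom whose bonds change, on both sides: on a ring nitrogen at the left, on the negatively charged chain end at the right. In the (trimethylsilyl)methyl member a methylene carbon joins N7, and the silicon stands one atom further off. In the 3,5-difluorophenyl member a carbon of the phenyl ring joins N7, and the two fluorines stand further off on that ring.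

The structures of reactants and products were optimised once, at B3LYP-D3(BJ)/def2-SVP, and both levels use them; both reaction energies are defined alike: the difference between the separate, relaxed molecules of the two sides, with the left-hand side subtracted; neither the kind of energy nor the medium changes: each number is an electronic reaction energy in the gas phase; which member has the lower, that is the more negative, reaction energy is said only for differences above 1.0 kcal/mol.

At B3LYP-D3(BJ)/def2-SVP the reaction energy of the (trimethylsilyl)methyl member is 50.4 kcal/mol and that of the 3,5-difluorophenyl member 43.6 kcal/mol: a difference of 6.8 kcal/mol, and the 3,5-difluorophenyl member lies lower.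

For the reaction energy at ωB97M-V/def2-TZVP the calculation returns 54.5 kcal/mol for the (trimethylsilyl)methyl member and 47.5 kcal/mol for the 3,5-difluorophenyl member; the two differ by 7.0 kcal/mol, with the 3,5-difluorophenyl member the lower.

The difference, the 3,5-difluorophenyl member's reaction energy less the (trimethylsilyl)methyl member's, is what a formal exchange would cost or give: the 3,5-difluorophenyl member's reaction forwards together with the (trimethylsilyl)methyl member's backwards.

From B3LYP-D3(BJ)/def2-SVP to ωB97M-V/def2-TZVP, +4.1 kcal/mol is the shift of the (trimethylsilyl)methyl member's reaction energy and +3.9 kcal/mol that of the 3,5-difluorophenyl member's; with its sign, the difference is -6.8 kcal/mol before and -7.0 kcal/mol after the change, 0.2 kcal/mol apart.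

For 86 counted pairs from 41 reactions of the class, the median shift of a reaction energy is 4.2 kcal/mol in size, the median change of a difference 0.2 kcal/mol; eight in ten differences change by 0.6 kcal/mol or less; for the 49 pairs that can be ranked at B3LYP-D3(BJ)/def2-SVP, the ranking at ωB97M-V/def2-TZVP is the same in 49, reversed in none and too close to call in none; the pairs counted for the class include this pair.

If a further pair from the class is to be judged, the difference at ωB97M-V/def2-TZVP can be put equal to the one at B3LYP-D3(BJ)/def2-SVP, a rule that is off by 0.6 kcal/mol or less eight times out of ten; in 49 of the 49 ranked pairs the lower member stays the same; a difference changes by 0.2 kcal/mol in the median, a reaction energy on its own shifts by 4.2 kcal/mol: at least twice as much; agreement between the two settings is counted; the accuracy of either level is a separate matter.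

Carried over unchanged, this pair's difference would be off by 0.2 kcal/mol, within the 0.6 kcal/mol allowed; the ranking is the same both times: the 3,5-difluorophenyl member lies lower at B3LYP-D3(BJ)/def2-SVP and at ωB97M-V/def2-TZVP.

How often such an estimate holds was counted on some computed cases of the class; for further cases it may hold less often.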